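`C[C:5]1=[C:3](c2ccccc2F)[CH2:7][CH:2]=[CH:6][CH2:4]1`

As drawn, a methyl group sits on C5 and a fluorophenyl group sits on C3, with its fluorine ortho to the bond that joins it to C3, and both carbons stand next to the reacting carbons in the reaction `C[C:5]1=[C:3](c2ccccc2F)[CH2:7][CH:2]=[CH:6][CH2:4]1>>C[c:5]1[c:3](-c2ccccc2F)[cH:7][cH:2][cH:6][cH:4]1.[H][H]`. The step drawn here, read from left to right, is a loss of dihydrogen from a cyclohexa-1,4-diene to an arene. The reactant `C[C:5]1=[C:3](c2ccccc2F)[CH2:7][CH:2]=[CH:6][CH2:4]1` is a six-membered carbocycle whose ring atoms run C5, C3, C7, C2, C6, C4. It has two ring double bonds, C3-C5 and C6-C2, and a methylene carbon separates them on each side: C7 lies between C3 and C2, and C4 lies between C5 and C6. These two methylene carbons stand opposite each other in the ring. Each holds two hydrogens, one of them named: H7 on C7 and H4 on C4. C2 and C6 each bear one hydrogen. The methyl group and the fluorophenyl ring take part in no bond change as drawn. Two bonds break, C7-H7 and C4-H4, and one bond forms, H7-H4, between the two departing hydrogens. The four ring bonds C7-C3, C7-C2, C5-C4 and C4-C6 are drawn single in the reactant, and each gains double-bond character. The two drawn double bonds, C3-C5 and C6-C2, become bonds of the arene ring. The products are dihydrogen, `[H][H]`, and the arene `C[c:5]1[cH:4][cH:6][cH:2][cH:7][c:3]1-c1ccccc1F`, whose new benzene ring carries the methyl and fluorophenyl groups on adjacent carbons, while C7 and C4 now bear one hydrogen each. Electronic energies in the gas phase, barriers from the reactant at its lowest located minimum; both levels on geometries from B3LYP-D3(BJ)/def2-SVP. +4.0 kcal/mol: by so much this step's barrier moves from B3LYP-D3(BJ)/def2-SVP, 45.7 kcal/mol, to ωB97M-V/def2-TZVP, 49.7 kcal/mol. For that change the class's median is +3.6 kcal/mol over 73 steps computed alike; eight of ten lie between +3.2 kcal/mol and +4.0 kcal/mol; this step lies at the upper edge of that span. Add the class's median to a barrier at B3LYP-D3(BJ)/def2-SVP: in eight of ten or more of these steps the sum lay within 0.4 kcal/mol of the barrier at ωB97M-V/def2-TZVP; on a next step of the class allow for as much. For this step too the sum came within the allowance: 49.3 kcal/mol, 0.4 kcal/mol from its barrier at ωB97M-V/def2-TZVP.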